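On the left of `Fc1ccccc1[C:7]#[N+:2][S-:6].C[Se][CH:5]=[CH2:9]>>C[Se][C@@H:5]1[S:6][N:2]=[C:7](c2ccccc2F)[CH2:9]1`, C7 carries a phenyl ring with a fluorine on the ring carbon next to the point of attachment. C7 is triply bonded to N2, which bears the formal positive charge, and S6 at the end of the chain bears the formal negative charge. In the partner, C5 carries a methylseleno group and one hydrogen, while C9 is the bare methylene end of the double bond. Two new bonds must form: C7-C9 and S6-C5. As drawn, C9-C5 drops to a single bond, and C7-N2 is triple on the left and double on the right. The product is a five-membered ring of three carbons, a nitrogen and a sulfur, with the methylseleno group on the ring carbon next to sulfur and the fluorinated phenyl ring on the carbon double-bonded to nitrogen.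

The step drawn here, read from left to right, is a 1,3-dipolar cycloaddition of a nitrile sulfide to an alkene.

Anyone planning this step has two plain questions. How high is the barrier on the way to that ring? And how far does the number differ from one level of theory to another? The saddle point and the minima on both sides were optimised at B3LYP-D3(BJ)/def2-SVP, and every other level here is a single point on those optimised structures. Throughout, the level is B3LYP-D3(BJ)/def2-SVP in the gas phase and the energies are given in electronic energy, unless something else is named; a barrier is counted from the separated molecules. The step meets a barrier in electronic energy above the separated molecules at B3LYP-D3(BJ)/def2-SVP in the gas phase that comes to 3.9 kcal/mol.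

Now the single points, taken one at a time. The first of them returns a barrier in electronic energy above the separated molecules at B3LYP/def2-SVP//B3LYP-D3(BJ)/def2-SVP in the gas phase that comes to 12.6 kcal/mol. The next entry is a barrier in electronic energy above the separated molecules at M06-2X/6-31G(d)//B3LYP-D3(BJ)/def2-SVP in the gas phase that comes to 8.5 kcal/mol. The calculation also yields a barrier in electronic energy above the separated molecules at PBE0-D3(BJ)/def2-TZVP//B3LYP-D3(BJ)/def2-SVP in the gas phase that comes to 5.4 kcal/mol. The row closes with a barrier in electronic energy above the separated molecules at ωB97M-V/def2-TZVP//B3LYP-D3(BJ)/def2-SVP in the gas phase that comes to 9.3 kcal/mol.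

What about the energy of the finished ring, level by level? The closed product comes with a -45.0 kcal/mol reaction energy in electronic energy between the separate, relaxed molecules of the two sides at B3LYP-D3(BJ)/def2-SVP in the gas phase. The single points start with a -35.8 kcal/mol reaction energy in electronic energy between the separate, relaxed molecules of the two sides at B3LYP/def2-SVP//B3LYP-D3(BJ)/def2-SVP in the gas phase. Next stands a -50.4 kcal/mol reaction energy in electronic energy between the separate, relaxed molecules of the two sides at M06-2X/6-31G(d)//B3LYP-D3(BJ)/def2-SVP in the gas phase. Then comes a -51.9 kcal/mol reaction energy in electronic energy between the separate, relaxed molecules of the two sides at PBE0-D3(BJ)/def2-TZVP//B3LYP-D3(BJ)/def2-SVP in the gas phase. The row ends with a -52.6 kcal/mol reaction energy in electronic energy between the separate, relaxed molecules of the two sides at ωB97M-V/def2-TZVP//B3LYP-D3(BJ)/def2-SVP in the gas phase.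

Back to the barrier, with each single point set beside the level of the geometry, in the same order as before. At B3LYP-D3(BJ)/def2-SVP, in electronic energy, the D3(BJ) dispersion term lowers the barrier, counted from the separated molecules, by 8.8 kcal/mol. Next, going from B3LYP-D3(BJ)/def2-SVP to M06-2X/6-31G(d)//B3LYP-D3(BJ)/def2-SVP, in electronic energy in the gas phase, raises the barrier, counted from the separated molecules, by 4.6 kcal/mol. Then, going from B3LYP-D3(BJ)/def2-SVP to PBE0-D3(BJ)/def2-TZVP//B3LYP-D3(BJ)/def2-SVP, in electronic energy in the gas phase, raises the barrier, counted from the separated molecules, by 1.6 kcal/mol. Finally, going from B3LYP-D3(BJ)/def2-SVP to ωB97M-V/def2-TZVP//B3LYP-D3(BJ)/def2-SVP, in electronic energy in the gas phase, raises the barrier, counted from the separated molecules, by 5.4 kcal/mol.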